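In `C[C@:8]1([CH:5]=O)[CH:1]=[CH:9][CH:7]=[C:6]1C(=O)C(F)(F)F>>C[C:8]1=[C:6](C(=O)C(F)(F)F)[CH:7]=[CH:9][C@@H:1]1[CH:5]=O`, the saturated ring carbon C8 carries a methyl group and a formyl group, whose carbonyl carbon is C5, and the neighbouring ring carbon C6 carries a trifluoroacetyl group. The step drawn here, read from left to right, is a [1,5]-sigmatropic shift of an acyl group around a cyclopentadiene ring. The acyl group that changes its place is the formyl group, and the trifluoroacetyl group stays on C6 on both sides of the arrow. The reactant is a cyclopentadiene whose five ring atoms run C8, C1, C9, C7, C6 and back to C8. Its two ring double bonds are C1-C9 and C7-C6, joined through the single bond C9-C7, and C8 is the one ring carbon with four single bonds. C1, C9 and C7 each bear one hydrogen. C8 is a stereocentre as drawn, with four different groups on it: methyl, formyl, C1 and C6. Two bonds to C5 are at stake: C5-C8 breaks and C5-C1 forms, which places the formyl carbon on the ring neighbour of C8. In the same step the ring's double bonds change places: C1-C9 drops to a single bond, C7-C6 drops to a single bond, C8-C6 rises to a double bond and C9-C7 rises to a double bond. The formyl carbon keeps its hydrogen and its oxygen, and the methyl group stays on C8. The product is again a cyclopentadiene, now with its saturated ring carbon at C1, which bears a hydrogen and the formyl group and is the stereocentre as drawn, while the methyl-bearing C8 and the acyl-bearing C6 share a new double bond. The geometries come from B3LYP-D3(BJ)/def2-SVP; the barriers, electronic energies in the gas phase, count from the reactant at its lowest located minimum. 13.8 kcal/mol at B3LYP/def2-SVP, 14.4 kcal/mol at B3LYP-D3(BJ)/def2-SVP: this step's barrier moves by +0.6 kcal/mol between the two. Eight of ten of the 136 steps of its class computed alike show a move between -0.3 kcal/mol and +1.2 kcal/mol, with a median of +0.4 kcal/mol: this step lies inside that span. The class's median move, +0.4 kcal/mol, is small: what counts on a next step of this class computed alike is the allowance: the barrier at B3LYP/def2-SVP with the median added came within 0.8 kcal/mol of the barrier at B3LYP-D3(BJ)/def2-SVP in eight of ten or more of these steps. This step's own sum, 14.2 kcal/mol, misses its barrier at B3LYP-D3(BJ)/def2-SVP by 0.2 kcal/mol: within the allowance; with nothing added the two barriers lie 0.6 kcal/mol apart; this step is itself among the 136 steps counted.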